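`C[C:7](=O)[N:1](C)/[CH:4]=[N:6]/Cc1ccccc1`

How do I read this step from its structures, and what should I allow for when I take its barrier from one kind of calculation to another?

Start with the atoms that react. N1 bears a methyl group and the acetyl group, bound through its carbonyl carbon C7, and its third bond goes to C4. C4 bears one hydrogen and stands in a double bond to N6, and N6 bears a benzyl group through its methylene carbon. The reaction as drawn is `C[C:7](=O)[N:1](C)/[CH:4]=[N:6]/Cc1ccccc1>>C[C:7](=O)[N:6](Cc1ccccc1)/[CH:4]=[N:1]/C`. As drawn, from left to right, this step is a 1,3-shift of an acyl group between the two nitrogens of an amidine.

Now take the step slowly. The reactant is an open-chain amidine with its acetyl group on the nitrogen that carries the methyl group. The one ring in the reactant is the phenyl ring of the benzyl group, and none of its bonds changes. The four reacting atoms are N1, C4, N6 and C7. C7-N6 forms and C7-N1 breaks. The other two bonds on the list link the nitrogens to C4: N1-C4 rises to a double bond and C4-N6 drops to a single bond. C4 keeps its hydrogen, and C7 keeps its oxygen and its methyl group. The methyl group stays on N1 and the benzyl group stays on N6. In the product, `C/[N:1]=[CH:4]/[N:6](Cc1ccccc1)[C:7](C)=O`, the new bond C7-N6 puts the acetyl group on the nitrogen that carries the benzyl group, and N1 now bears its methyl group and a double bond to C4. The two nitrogens carry different groups, so the two sides of the reaction are two different isomers.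

Electronic energies in the gas phase, barriers from the reactant at its lowest located minimum; both levels on geometries from B3LYP-D3(BJ)/def2-SVP. -2.0 kcal/mol: by so much this step's barrier moves from B3LYP/def2-SVP, 42.0 kcal/mol, to B3LYP-D3(BJ)/def2-SVP, 40.0 kcal/mol. The 49 steps of its class computed alike show +0.1 kcal/mol in the median for that change, eight of ten between -0.8 kcal/mol and +0.8 kcal/mol: this step lies under the lower end of that span. The class's median move, +0.1 kcal/mol, is small: what counts on a next step of this class computed alike is the allowance: the barrier at B3LYP/def2-SVP with the median added came within 0.9 kcal/mol of the barrier at B3LYP-D3(BJ)/def2-SVP in eight of ten or more of these steps. This step's own sum, 42.1 kcal/mol, misses its barrier at B3LYP-D3(BJ)/def2-SVP by 2.1 kcal/mol: more than the allowance; taken as it is, the barrier at B3LYP/def2-SVP misses that at B3LYP-D3(BJ)/def2-SVP by 2.0 kcal/mol; this step is one of the 49 steps counted.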